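Let's start with what the forecaster could see, and what it could not. You get the same view: two structures, the bonds that change, the level, the medium and the questions asked, with none of the calculation's numbers. Here is the step as drawn: `Fc1ccc([C:4]#[N+:2][O-:6])cc1.CC[C:5]#[CH:8]>>CC[c:5]1[o:6][n:2][c:4](-c2ccc(F)cc2)[cH:8]1`. The step drawn here, read from left to right, is a 1,3-dipolar cycloaddition of a nitrile oxide to an alkyne. Partner A is `[O-:6][N+:2]#[C:4]c1ccc(F)cc1`, which bears N2, C4 and O6, and partner B is `[CH:8]#[C:5]CC`, which bears C5 and C8.

What can you read off the drawing? C4 carries the para-fluorophenyl ring and is triple-bonded to N2, which has a formal positive charge. O6 sits on N2 and has the formal negative charge. In the other molecule, C5 bears the ethyl group, and C8 is the terminal carbon with its hydrogen. Two bonds must form, C4-C8 and O6-C5, so a new ring of five atoms closes.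

What would someone make of this with no computer at hand? The forecaster reasoned that a linear dipole should need only a slight bend. It reasoned that the alkyne should cost more to distort and should offer no orbital boost. The forecaster judged that the para fluorine should be a weak perturbation. The forecaster inferred a figure for the barrier from these points. The forecaster reasoned that a strongly exothermic step should have an early transition state, with both forming bonds still long. The forecaster argued that C8 should be the more nucleophilic end of the alkyne. It reasoned that the ethyl group on C5 should hold the oxygen bond back. The forecaster expected C4-C8 to be the shorter of the two forming bonds.

Now for the calculation, and first the energies. Unless something else is named, an energy here is an enthalpy at ωB97M-V/def2-TZVP on geometries from B3LYP-D3(BJ)/def2-SVP in the gas phase and a barrier is counted from the separated molecules. The two sides of the step are separated by a reaction energy of -82.7 kcal/mol at ωB97M-V/def2-TZVP//B3LYP-D3(BJ)/def2-SVP in the gas phase, in enthalpy, between the separate, relaxed molecules of the two sides. And how high is the pass between them? The calculation gives a barrier of 14.5 kcal/mol at ωB97M-V/def2-TZVP//B3LYP-D3(BJ)/def2-SVP in the gas phase, in enthalpy, above the separated molecules. The blind forecast of 13.5 kcal/mol for the barrier in enthalpy above the separated molecules at ωB97M-V/def2-TZVP//B3LYP-D3(BJ)/def2-SVP in the gas phase came out 1.0 kcal/mol too low, which counts as a hit.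

How many stages does the path have? The path runs in one stage.

So what does the saddle point look like? The optimised structure has C4-C8 measuring 2.21 Å at the transition state; the forecast of 2.20 Å for C4-C8 came out 0.01 Å too short, which counts as a hit. On the oxygen side you find O6-C5 measuring 2.39 Å. The forecast of 2.40 Å for O6-C5 came out 0.01 Å too long, which counts as a hit. Set beside these, the path ends with C4-C8 measuring 1.43 Å at the product end of the path and O6-C5 measuring 1.35 Å.

How far have the bonds come by the saddle point? Charges are IAO charges and bond orders are Wiberg bond orders in the IAO basis, at B3LYP-D3(BJ)/def2-SVP. For the new bonds, the calculation has C4-C8 with a bond order of 0.27 at the transition state and O6-C5 with a bond order of 0.18. Inside the two partners you find N2-O6 with a bond order of 1.42, C4-N2 with a bond order of 2.08 and C8-C5 with a bond order of 2.61. Now express the new bonds as shares of their whole change: C4-C8 stands at 22% of its change in bond order, and O6-C5 stands at 15% of its change in bond order. The two forming bonds have made 19% of their change in bond order on average. The blind forecast that the transition state would be early holds: the saddle point is early.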